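`C[C:9]#[N+:5][N-:8][C:6](c1ccncc1)=[CH2:1]`

The bonds to be made and broken among C9, N5, N8, C6 and C1 are read from the reaction as drawn: `C[C:9]#[N+:5][N-:8][C:6](c1ccncc1)=[CH2:1]>>C[C:9]1=[N:5][N:8]=[C:6](c2ccncc2)[CH2:1]1`.

As drawn, from left to right, this step is a 1,5-electrocyclisation of an N-vinyl nitrile imine.

What is the reactant? Its five reacting atoms form an open chain in the order C9, N5, N8, C6, C1, and no ring contains any of them. C9 carries a methyl group and is triply bonded to N5. N5 bears a formal positive charge, and N8, bonded to it, bears a formal negative charge. N8 is singly bonded to C6. C6 carries a pyridine ring, attached through the ring carbon para to the ring nitrogen, and is doubly bonded to C1. C1 is a methylene end with two hydrogens.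

What stands on the two nitrogens? N5 and N8 carry no substituent in either structure. Each is bonded only to its neighbours in the chain.

Which bond is new? C9-C1 forms, and it joins the two ends of the chain. The drawing shows no bond that breaks: every atom keeps the neighbours it had in the reactant.

Which bonds are drawn differently? N8-C6 rises to a double bond. C6-C1 drops to a single bond. C9-N5 is triple in the reactant and double in the product. N8-N5 is drawn as a single bond on both sides.

What is new in the product? A five-membered ring closes, with the two nitrogens adjacent in it. The molecule carries no formal charges. C1 is now a ring methylene bonded to C6 and C9, C9 still bears the methyl group, and C6 still bears the pyridine ring.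

In this class one molecule passes through the saddle point; level, geometries and harmonic frequencies: B3LYP-D3(BJ)/def2-SVP; an ideal gas, 298.15 K, 1 atm; barriers count from the reactant at its lowest located minimum. From electronic to Gibbs free energy a barrier adds three changes: zero-point energy, thermal enthalpy, and entropy times minus the temperature. In electronic energy 17.8 kcal/mol, in free energy 18.6 kcal/mol: this reaction's correction comes to +0.8 kcal/mol. By itself the entropy term is +2.3 kcal/mol: on one molecule's way to the saddle point, translation and nearly all rotation stay as they were. 99 reactions counted for the class: a median correction of +0.7 kcal/mol, four in five between -0.1 kcal/mol and +1.2 kcal/mol; here it lies inside that range. Among these reactions a correction of +0.7 kcal/mol brought the electronic barrier to the one in free energy, within a margin of 0.8 kcal/mol, in at least four cases in five. Here: 18.5 kcal/mol by the sum, 18.6 kcal/mol by the calculation: 0.1 kcal/mol apart, inside the margin.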